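`C/[CH:8]=[N+:7](/C)[O-:2].CO[C:9](C)=[CH2:3]>>CO[C@@:9]1(C)[O:2][N:7](C)[C@H:8](C)[CH2:3]1`

`C/[CH:8]=[N+:7](/C)[O-:2].C[C:9](CO)=[CH2:3]>>C[C@@H:8]1[N:7](C)[O:2][C@@:9](C)(CO)[CH2:3]1`

The pair shown is made of two reactions of a single class: each time, from left to right as drawn, a 1,3-dipolar cycloaddition of a nitrone to an alkene.

One swap separates the two drawings: the methoxy member carries a methoxy group on C9 where the hydroxymethyl member carries a hydroxymethyl group. Left-hand side of each: the same nitrone, with C8 double-bonded to N7, a methyl on each of them, and O2 on N7; N7 has a formal plus charge and O2 a formal minus. Beside it stands an alkene, a methylene end C3 double-bonded to C9, and C9 also bears a methyl and the changed group. Right-hand side of each: one neutral molecule with a five-membered ring, running O2, N7, C8, C3, C9 and back to O2. For both reactions, the new bonds are C8-C3 and O2-C9. No atom pair loses its bond outright: C8-N7 drops to a single bond, C3-C9 drops to a single bond, and the two formal charges are gone. The changed group sits directly on C9, an atom whose bonds change: on the left an alkene carbon, on the right the ring carbon bonded to O2 and C3. The methoxy group is attached through its oxygen, the hydroxymethyl group through its carbon, with the hydroxyl oxygen on that carbon.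

Gas phase and electronic energy are common to the four reaction energies; for both members the reaction energy is taken between the separate, relaxed molecules of the two sides, right-hand side less left-hand side; the structures of reactants and products were optimised once, at B3LYP-D3(BJ)/def2-SVP, and both levels use them; two reaction energies within 1.0 kcal/mol of each other are too close to call; otherwise the more negative one is named as the lower.

The methoxy member has a reaction energy of -24.5 kcal/mol at B3LYP/def2-SVP, the hydroxymethyl member one of -26.6 kcal/mol; the difference comes to 2.1 kcal/mol, and the lower value belongs to the hydroxymethyl member.

At B3LYP-D3(BJ)/def2-SVP, -31.5 kcal/mol is computed as the reaction energy of the methoxy member, -33.5 kcal/mol as that of the hydroxymethyl member; the two differ by 2.0 kcal/mol, with the hydroxymethyl member the lower.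

The hydroxymethyl member's reaction energy less the methoxy member's equals the energy of an exchange on paper, in which the hydroxymethyl member's reaction runs forwards and the methoxy member's backwards.

From B3LYP/def2-SVP to B3LYP-D3(BJ)/def2-SVP, -7.0 kcal/mol is the shift of the methoxy member's reaction energy and -6.9 kcal/mol that of the hydroxymethyl member's; with its sign, the difference is -2.1 kcal/mol before and -2.0 kcal/mol after the change, 0.1 kcal/mol apart.

For 542 counted pairs from 654 reactions of the class, signs aside, the median is 7.2 kcal/mol for a reaction energy's shift and 0.6 kcal/mol for a difference's change, and 1.2 kcal/mol bounds the change in eight pairs out of ten; for the 382 pairs that can be ranked at B3LYP/def2-SVP, the ranking at B3LYP-D3(BJ)/def2-SVP is the same in 344, reversed in 2 and too close to call in 36; the pairs counted for the class include this pair.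

If a further pair from the class is to be judged, estimate the difference at B3LYP-D3(BJ)/def2-SVP by the one at B3LYP/def2-SVP; eight times out of ten the two lie within 1.2 kcal/mol; of the 382 ranked pairs the ranking survives in 344; one reaction energy alone shifts by 7.2 kcal/mol in the median, at least double the 0.6 kcal/mol of a difference; whether either level is right in itself, these counts do not say.

This pair's own difference changes by 0.1 kcal/mol between the two settings, within the rule's 1.2 kcal/mol; at B3LYP/def2-SVP as at B3LYP-D3(BJ)/def2-SVP, the lower reaction energy belongs to the hydroxymethyl member.

How often such an estimate holds was counted on some computed cases of the class; for further cases it may hold less often.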